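The bonds to be made and broken can be read off the labelled reaction: `CC(C)C[C:6]([C:9](C)=[O:8])=[C:1]=[O:5].C[C:7]#[CH:10]>>CC(C)C[c:6]1[c:9](C)[o:8][c:7](C)[cH:10][c:1]1=[O:5]`. The step drawn here, read from left to right, is a [4+2] cycloaddition of an alpha-oxoketene with an alkyne to a 4H-pyran-4-one.

Two bonds have to be made, O8-C7 and C1-C10. None has to be cut outright; the remaining changes are changes of bond order along the atoms between them. The alpha-oxoketene `C[C:9](=[O:8])[C:6](=[C:1]=[O:5])CC(C)C` holds its reacting atoms in a chain of four: O8, C9, C6 and C1. O8 is the oxygen of an acetyl group, double-bonded to C9, and C9 also bears that group's methyl. C6 bears an isobutyl group, and it is joined to C9 by a single bond and to C1 by a double bond. C1 is the ketene carbon, with a double bond on each side, one to C6 and one to O5. The alkyne `[CH:10]#[C:7]C` is propyne: C7 is the internal alkyne carbon and bears a methyl group, and C10 is the terminal carbon and bears a hydrogen.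

The two ends of the chain take up the alkyne: O8 bonds to the methyl-bearing C7, and C1 bonds to the hydrogen-bearing C10. In the same step O8-C9 drops to a single bond, C6-C1 drops to a single bond, C9-C6 rises to a double bond, and C7-C10 goes from a triple to a double bond. New in the product is a six-membered ring of O8, C9, C6, C1, C10 and C7, with O8 as the ring oxygen and O5 as the carbonyl oxygen on C1.

Barriers from the separated molecules, in electronic energy, in the gas phase, on geometries optimised at B3LYP-D3(BJ)/def2-SVP. Between B3LYP-D3(BJ)/def2-SVP and B3LYP-D3(BJ)/def2-TZVP this step's barrier moves by +3.2 kcal/mol: from 15.9 kcal/mol to 19.1 kcal/mol. For that change the class's median is +3.4 kcal/mol over 47 steps computed alike; eight of ten lie between +2.9 kcal/mol and +4.1 kcal/mol; this step lies inside that span. In eight of ten or more of these steps the class's median, added to the barrier at B3LYP-D3(BJ)/def2-SVP, gave the barrier at B3LYP-D3(BJ)/def2-TZVP to within 0.7 kcal/mol: on a next step of the class computed alike allow for that much. For this step too the sum came within the allowance: 19.3 kcal/mol, 0.2 kcal/mol from its barrier at B3LYP-D3(BJ)/def2-TZVP.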